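What happens in `C[C:10]1=[CH:2][CH2:5][C:1](c2ccc(C(F)(F)F)cc2)=[CH:4][CH2:3]1>>C[c:10]1[cH:2][cH:5][c:1](-c2ccc(C(F)(F)F)cc2)[cH:4][cH:3]1.[H][H]`, and how far does its barrier shift between two kinds of calculation?

The step drawn here, read from left to right, is a loss of dihydrogen from a cyclohexa-1,4-diene to an arene. The bonds to be made and broken can be read from the labels: H5-H3 forms, H5-C5 breaks and C3-H3 breaks. That makes one new bond and two lost ones, all three at the hydrogens H5 and H3.

Now the reactant. It is a carbon ring of six atoms, which read in order around the ring are C1, C5, C2, C10, C3 and C4. C5 and C3 are its two methylene carbons, and each carries two hydrogens: H5 on C5 and H3 on C3 are the ones that leave. These two carbons stand opposite each other in the ring, with C2 and C10 on one path between them and C1 and C4 on the other.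

The double bonds as drawn are C2-C10 and C4-C1. C2 and C4 each bear one hydrogen. C10 bears a methyl group, and C1 bears a phenyl ring with a trifluoromethyl group para to the link. Both substituents stay on their carbons.

All six ring bonds are touched by the step. C5-C2, C5-C1, C10-C3 and C3-C4, single as drawn in the reactant, gain double-bond character. C2-C10 and C4-C1 become ring bonds of the arene.

What is new on the product side is the benzene ring, in which C5 and C3 each keep one hydrogen, and the free dihydrogen molecule H5-H3.

Gas phase, electronic energies, barriers from the reactant at its lowest located minimum; the geometries come from B3LYP-D3(BJ)/def2-SVP. +3.7 kcal/mol: by so much this step's barrier moves from B3LYP-D3(BJ)/def2-SVP, 46.3 kcal/mol, to ωB97M-V/def2-TZVP, 50.0 kcal/mol. For that change the class's median is +3.6 kcal/mol over 73 steps computed alike; eight of ten lie between +3.2 kcal/mol and +4.0 kcal/mol; this step lies inside that span. In eight of ten or more of these steps the class's median, added to the barrier at B3LYP-D3(BJ)/def2-SVP, gave the barrier at ωB97M-V/def2-TZVP to within 0.4 kcal/mol: on a next step of the class computed alike allow for that much. For this step too the sum came within the allowance: 49.9 kcal/mol, 0.1 kcal/mol from its barrier at ωB97M-V/def2-TZVP.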